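`C[C:1]([O:6][C@H:3](c1cccc([N+](=O)[O-])c1)[CH:2]=[CH2:5])=[NH:7]`

Notes to self: read the structures first. C1 carries a methyl group, is double-bonded to N7, which bears one hydrogen, and is singly bonded to O6. O6 links to C3, and C3 carries one hydrogen and a nitrophenyl ring, with the nitro group meta to the attachment point. Next to C3 sits C2, and C2-C5 is a terminal vinyl double bond with C5 as its methylene end. The step as drawn: `C[C:1]([O:6][C@H:3](c1cccc([N+](=O)[O-])c1)[CH:2]=[CH2:5])=[NH:7]>>C[C:1](=[O:6])[NH:7][CH2:5]/[CH:2]=[CH:3]/c1cccc([N+](=O)[O-])c1`. As drawn, from left to right, this step is a [3,3]-sigmatropic rearrangement of an allylic imidate to an amide (the Overman type).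

N7-C5 forms and O6-C3 breaks. Around the ring, C1-O6 rises to a double bond, N7-C1 drops to a single bond, C3-C2 rises to a double bond and C2-C5 drops to a single bond. The transition state holds a ring of six reacting atoms, a chair.

From the structures one would expect the amide carbonyl to be more stable than the imidate linkage. The forecaster reasoned that the new alkene would add stabilisation through conjugation with the nitrophenyl ring. It concluded that the reaction would run downhill. For the climb, the forecaster expected the carbon-oxygen bond to be largely broken before the carbon-nitrogen bond formed well. It pictured positive character on the allyl fragment and negative character on the imidate. The forecaster reasoned that the nitro group would destabilise cationic character at C3 and raise the barrier.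

So how high is the climb? The setting, unless another is named: electronic energy, ωB97M-V/def2-TZVP//B3LYP-D3(BJ)/def2-SVP, the gas phase, with a barrier measured from the reactant at its lowest located minimum. The calculation finds a barrier of 40.1 kcal/mol in electronic energy above the reactant at its lowest located minimum at ωB97M-V/def2-TZVP//B3LYP-D3(BJ)/def2-SVP in the gas phase. The blind forecast of 31.0 kcal/mol for the barrier in electronic energy above the reactant at its lowest located minimum at ωB97M-V/def2-TZVP//B3LYP-D3(BJ)/def2-SVP in the gas phase came out 9.1 kcal/mol too low.

Now the kinds of energy, one at a time. The first correction gives a barrier of 38.5 kcal/mol in electronic energy with zero-point energy above the reactant at its lowest located minimum at ωB97M-V/def2-TZVP//B3LYP-D3(BJ)/def2-SVP in the gas phase. The next rung is a barrier of 38.3 kcal/mol in enthalpy above the reactant at its lowest located minimum at ωB97M-V/def2-TZVP//B3LYP-D3(BJ)/def2-SVP in the gas phase. Then comes a barrier of 38.9 kcal/mol in free energy (harmonic, 1 atm) above the reactant at its lowest located minimum at ωB97M-V/def2-TZVP//B3LYP-D3(BJ)/def2-SVP in the gas phase. Treating the soft vibrations differently leaves a barrier of 38.8 kcal/mol in free energy (low modes after Grimme, 1 atm) above the reactant at its lowest located minimum at ωB97M-V/def2-TZVP//B3LYP-D3(BJ)/def2-SVP in the gas phase. The standard state of a free energy for dissolved species is the fixed concentration at which each species is counted. Changing to that state gives a barrier of 38.8 kcal/mol in free energy (low modes after Grimme, 1 M) above the reactant at its lowest located minimum at ωB97M-V/def2-TZVP//B3LYP-D3(BJ)/def2-SVP in the gas phase.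

Next, the same structures under other methods. On the geometries optimised at B3LYP-D3(BJ)/def2-SVP, the saddle point's and those of the minima on both sides, the barrier in electronic energy above the reactant at its lowest located minimum in the gas phase comes to 35.2 kcal/mol at B3LYP-D3(BJ)/def2-SVP, 42.7 kcal/mol at M06-2X/6-31G(d), 42.4 kcal/mol at ωB97X-D/def2-SVP and 40.1 kcal/mol at ωB97M-V/def2-TZVP. With B3LYP-D3(BJ)/def2-SVP as the reference, M06-2X/6-31G(d)//B3LYP-D3(BJ)/def2-SVP gives a barrier, counted from the reactant at its lowest located minimum, that is 7.5 kcal/mol higher, in electronic energy in the gas phase. Likewise, with B3LYP-D3(BJ)/def2-SVP as the reference, ωB97X-D/def2-SVP//B3LYP-D3(BJ)/def2-SVP gives a barrier, counted from the reactant at its lowest located minimum, that is 7.2 kcal/mol higher, in electronic energy in the gas phase.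

Continuum solvent comes last, with two models for each of two solvents. At B3LYP-D3(BJ)/def2-SVP, in electronic energy, a conductor-like polarizable continuum model of acetonitrile in place of the gas phase lowers the barrier, counted from the reactant at its lowest located minimum, by 3.6 kcal/mol, and at B3LYP-D3(BJ)/def2-SVP, in electronic energy, the SMD (solvation model based on density) continuum model of acetonitrile in place of the gas phase lowers the barrier, counted from the reactant at its lowest located minimum, by 3.7 kcal/mol. For the other solvent, at B3LYP-D3(BJ)/def2-SVP, in electronic energy, a conductor-like polarizable continuum model of toluene in place of the gas phase lowers the barrier, counted from the reactant at its lowest located minimum, by 1.9 kcal/mol, and at B3LYP-D3(BJ)/def2-SVP, in electronic energy, the SMD (solvation model based on density) continuum model of toluene in place of the gas phase lowers the barrier, counted from the reactant at its lowest located minimum, by 1.7 kcal/mol.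

Where does the step lead? The path ends on a reaction energy that comes to -25.8 kcal/mol in electronic energy between the minima at the two ends of the path at ωB97M-V/def2-TZVP//B3LYP-D3(BJ)/def2-SVP in the gas phase. Its two ends also show a reaction energy that comes to -29.9 kcal/mol in electronic energy between the minima at the two ends of the path at B3LYP-D3(BJ)/def2-SVP in the gas phase. The step has a reaction energy that comes to -17.3 kcal/mol in electronic energy between the reactant and the product, each at its lowest located minimum at ωB97M-V/def2-TZVP//B3LYP-D3(BJ)/def2-SVP in the gas phase. The blind forecast of -21.0 kcal/mol for the reaction energy in electronic energy between the reactant and the product, each at its lowest located minimum at ωB97M-V/def2-TZVP//B3LYP-D3(BJ)/def2-SVP in the gas phase came out 3.7 kcal/mol too low.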